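`CO[C:9]1=[N:4][C@H:1](c2ccco2)[CH2:5]1`

Notes to self, reading the drawing before anything else. The methoxy group sits on C9, joined through its oxygen. The furan ring sits on C1, joined through the furan carbon next to the furan oxygen. C1 also carries one hydrogen and is drawn as a stereocentre. C5 carries two hydrogens and no other group, and N4 carries nothing beyond its two ring neighbours.

The reactant is `CO[C:9]1=[N:4][C@H:1](c2ccco2)[CH2:5]1`. Walking round its four-membered ring gives C9, N4, C1, C5 and back to C9, with the one ring double bond between C9 and N4. So C5 is the ring neighbour of both substituted carbons, and the methoxy and furan groups stand on opposite corners of the ring.

The whole change is `CO[C:9]1=[N:4][C@H:1](c2ccco2)[CH2:5]1>>CO[C:9](/[N:4]=[CH:1]/c1ccco1)=[CH2:5]`. One bond breaks: C5-C1, the ring bond between the methylene carbon and the furan-bearing carbon. C5-C9 rises to a double bond, N4-C1 rises to a double bond, and C9-N4 drops to a single bond. No pair of atoms that was unbonded in the reactant becomes bonded.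

The product is `CO[C:9](/[N:4]=[CH:1]/c1ccco1)=[CH2:5]`, an open chain that runs C5, C9, N4, C1. C5 is now a terminal methylene end with both of its hydrogens. The methoxy group stays on C9, which sits between that methylene end and N4. N4 links the two halves of the chain. The furan ring stays on C1, which keeps its hydrogen and is no longer a stereocentre. The product is drawn with a defined double-bond geometry instead, with C9 and the furan ring on opposite sides of the double bond at C1. None of the furan bonds and neither bond of the methoxy oxygen changes.

41 reactions that we have computed ourselves make up a card of this reaction's class: each, as drawn, a four-electron ring opening of a 1-azetine, each with a path that joins its two ends; all of them start from a 2-methoxy-1-azetine with a group at position 4. A barrier counts from the minimum at the reactant end of the path; all energies are electronic, at ωB97M-V/def2-TZVP//B3LYP-D3(BJ)/def2-SVP in the gas phase. The card's median barrier is 34.8 kcal/mol, and eight of ten of its barriers lie between 27.7 kcal/mol and 38.9 kcal/mol. With each member left out in turn, the median of the others misses its barrier by 2.9 kcal/mol on the mean and comes within two kcal/mol for 54% of them. The card's estimate for this reaction, made without it, comes to 34.8 kcal/mol. Its calculated barrier is 33.5 kcal/mol. Among the card's barriers this one lies inside the span that holds eight of ten. The estimate is 1.3 kcal/mol too high; this miss is smaller than the card's mean error, 2.9 kcal/mol. At the saddle point, for C5-C1 the card's middle eight tenths run from 2.12 Å to 2.17 Å, the card's estimate is 2.16 Å, the calculated length 2.15 Å. Judged by how far the bond changes have come, the transition state is central.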